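`COC(=O)c1ccc([C:6]#[N+:7][CH-:9][C:4](OC)=[O:1])cc1>>COC(=O)c1ccc(-[c:6]2[o:1][c:4](OC)[cH:9][n:7]2)cc1`

`CO[C:4](=[O:1])[CH-:9][N+:7]#[C:6]c1ccc(F)cc1>>CO[c:4]1[o:1][c:6](-c2ccc(F)cc2)[n:7][cH:9]1`

The pair shown is made of two reactions of a single class: each time, from left to right as drawn, a ring closure of a C-acyl nitrile ylide to an oxazole.

The single change between the two structures is the group on C6: a 4-(methoxycarbonyl)phenyl group in the 4-(methoxycarbonyl)phenyl member, a 4-fluorophenyl group in the 4-fluorophenyl member. On the left-hand side of each reaction stands an open chain: C6 is triple-bonded to N7, N7 is joined to C9, and C9 is joined to C4, the carbon of a methyl ester whose carbonyl oxygen is O1. N7 carries a formal positive charge and C9 a formal negative charge. The right-hand side of each reaction is a five-membered ring, an oxazole, and it bears no formal charges. The new bond is C6-O1, which joins the two ends of the chain C6, N7, C9, C4, O1 into that ring. The triple bond between C6 and N7 is gone, and a double bond stands between these atoms in the ring. The carbonyl double bond is gone as well: C4-O1 drops to a single bond. C9-C4 rises to a double bond. The changed group stands on C6 on both sides, which places it on an atom whose bonds change. The ring position at which the two groups differ is para to the aryl carbon bonded to C6, so the aryl ring lies between that position and the atoms whose bonds change.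

Right-hand side less left-hand side, taken between the reactant and the product, each at its lowest located minimum: that is either member's reaction energy; gas phase and electronic energy are common to the four reaction energies; structures are not part of the comparison: reactants and products are those optimised at B3LYP-D3(BJ)/def2-SVP for both levels; which member has the lower, that is the more negative, reaction energy is said only for differences above 1.0 kcal/mol.

The reaction energies at M06-2X/def2-TZVP are -27.8 kcal/mol (the 4-(methoxycarbonyl)phenyl member) and -30.2 kcal/mol (the 4-fluorophenyl member); the difference comes to 2.4 kcal/mol, and the lower value belongs to the 4-fluorophenyl member.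

The 4-(methoxycarbonyl)phenyl member's reaction energy at ωB97M-V/def2-TZVP amounts to -30.6 kcal/mol, the 4-fluorophenyl member's to -30.7 kcal/mol: too close to call, the difference being 0.1 kcal/mol.

On paper, the 4-fluorophenyl member's reaction forwards and the 4-(methoxycarbonyl)phenyl member's backwards add up to an exchange, whose energy is the 4-fluorophenyl member's reaction energy less the 4-(methoxycarbonyl)phenyl member's.

Between M06-2X/def2-TZVP and ωB97M-V/def2-TZVP the shifts in reaction energy are -2.8 kcal/mol for the 4-(methoxycarbonyl)phenyl member, -0.5 kcal/mol for the 4-fluorophenyl member: the difference goes from -2.4 kcal/mol to -0.1 kcal/mol, a change of 2.3 kcal/mol.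

In this class, where 40 pairs of 41 reactions are counted, a pair's difference changes by a median of 0.4 kcal/mol, against 1.4 kcal/mol for a reaction energy alone, both as sizes; in eight pairs out of ten the change is 1.1 kcal/mol or less; 27 pairs can be ranked at M06-2X/def2-TZVP, and at ωB97M-V/def2-TZVP the ranking is unchanged in 25, reversed in none and lost, as too close, in 2; this pair is one of the pairs counted for the class.

In the case of one more pair from this class, the difference at M06-2X/def2-TZVP serves as the estimate at ωB97M-V/def2-TZVP, to within 1.1 kcal/mol eight times out of ten; the ranking is kept in 25 of 27 ranked pairs; a difference changes by 0.4 kcal/mol in the median, a reaction energy on its own shifts by 1.4 kcal/mol: at least twice as much; what is measured is the change of level, not the error of either level.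

In this pair the difference changes by 2.3 kcal/mol, outside the rule's 1.1 kcal/mol; at M06-2X/def2-TZVP the lower reaction energy belongs to the 4-fluorophenyl member; at ωB97M-V/def2-TZVP the call is too close.

How often such an estimate holds was counted on some computed cases of the class; for further cases it may hold less often.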